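In the reaction `CC(N)/[C:3](C)=[CH:6]/[N:4]=[CH:5]\C>>C[C@H](N)[C@:3]1(C)/[N+:4](=[CH:5]/C)[CH-:6]1`, C3 carries a methyl group and a carbon that bears an amino group and a second methyl group, C6 carries one hydrogen, and C5 carries one hydrogen and a methyl group. A carbon-nitrogen bond forms and a carbon-carbon double bond becomes a single bond: this pattern the step shares with the other members of its class, steps that start from one molecule, all from a public data set, all recomputed alike. Membership goes by the changing bonds and by which of them share an atom, not by what else the molecule bears; the largest member has 10 non-hydrogen atoms. The reactant is an open-chain imine with no formal charges: N4 is double-bonded to C5 and single-bonded to C6, and C6 is double-bonded to C3, so N4 and C6 stand side by side between the two double bonds of the chain. Neither N4 nor C3 bears a hydrogen. In the step, C3-N4 forms, and C3-C6 drops to a single bond. The product contains a new three-membered ring of C3, N4 and C6. C3 now has four single bonds: to N4, to C6, to the methyl group and to the amine-bearing carbon. N4 now bears a formal positive charge and is bonded to C3, C5 and C6, while C6 bears a formal negative charge and its one hydrogen. These two opposite charges sit on neighbouring ring atoms, and the product carries no net charge. The product is drawn with a defined configuration at C3 and at the amine-bearing carbon. Gas phase, electronic energies, barriers from the minimum at the reactant end of the path; the geometries come from B3LYP-D3(BJ)/def2-SVP. Between B3LYP/def2-SVP and B3LYP-D3(BJ)/def2-SVP this step's barrier moves by -0.7 kcal/mol: from 63.3 kcal/mol to 62.6 kcal/mol. The class's own record, 96 steps computed alike: a median move of -0.4 kcal/mol, eight of ten from -1.3 kcal/mol to +0.4 kcal/mol: this step lies inside that span. A small median move, -0.4 kcal/mol: the allowance is what to mind; for a next step of this class computed alike, add the class's median to its barrier at B3LYP/def2-SVP and allow 0.9 kcal/mol either way for the barrier at B3LYP-D3(BJ)/def2-SVP: the sum lay that near in eight of ten or more of the steps counted. This step's own barriers, 63.3 kcal/mol at B3LYP/def2-SVP and 62.6 kcal/mol at B3LYP-D3(BJ)/def2-SVP, differ by 0.7 kcal/mol; with the median added the sum reads 62.9 kcal/mol and misses by 0.3 kcal/mol: within the allowance. This step belongs to the 96 steps counted.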